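`C/[N:3]=[CH:1]/[CH:8]=[CH:5]\[O:2][C:7](=O)C1CCC1>>C[N:3](/[CH:1]=[CH:8]\[CH:5]=[O:2])[C:7](=O)C1CCC1`

`C[Si](C)(C)C[C:7](=O)[O:2]/[CH:5]=[CH:8]\[CH:1]=[N:3]\C>>C[Si](C)(C)C[C:7](=O)[N:3](C)/[CH:1]=[CH:8]\[CH:5]=[O:2]`

Taken from left to right as drawn, each of the two reactions is a 1,5-shift of an acyl group from oxygen to nitrogen.

Common to the cyclobutyl member and the (trimethylsilyl)methyl member: a chain running O2, C5, C8, C1, N3, with a methyl group on N3, plus the carbonyl carbon C7. On the left-hand side each molecule is an ester at C7, with O2 as its single-bonded oxygen; O2 stands on C5, C5 is double-bonded to C8, and at the other end of the chain C1 is double-bonded to N3, an imine. On the right-hand side each molecule is an amide at C7, with N3 as its nitrogen, and the chain ends in an aldehyde, C5 with O2. The new bond is N3-C7; O2-C7 breaks. C1-C8 rises to a double bond, and so does C5-O2. N3-C1 drops to a single bond, and so does C8-C5. The one group changed is the one on C7, an atom whose bonds change, and it stands on C7 on both sides. In the cyclobutyl member it is a four-membered carbon ring, joined to C7 through one ring carbon. In the (trimethylsilyl)methyl member it is a methylene carbon on C7 bearing a silicon atom with three methyl groups, the silicon two bonds from C7.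

Which member has the lower, that is the more negative, reaction energy is said only for differences above 1.0 kcal/mol; neither the kind of energy nor the level changes: each number is an electronic reaction energy at B3LYP-D3(BJ)/def2-SVP; right-hand side less left-hand side, taken between the reactant and the product, each at its lowest located minimum: that is either member's reaction energy; the structures of reactants and products were optimised once, in the gas phase, and both media use them.

The cyclobutyl member has a reaction energy of -8.6 kcal/mol in the gas phase, the (trimethylsilyl)methyl member one of -6.1 kcal/mol; the two differ by 2.5 kcal/mol, with the cyclobutyl member the lower.

In a conductor-like polarizable continuum model of acetonitrile the reaction energy of the cyclobutyl member is -9.8 kcal/mol and that of the (trimethylsilyl)methyl member -9.7 kcal/mol, 0.1 kcal/mol from each other: no lower member is named.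

The difference, the (trimethylsilyl)methyl member's reaction energy less the cyclobutyl member's, is what a formal exchange would cost or give: the (trimethylsilyl)methyl member's reaction forwards together with the cyclobutyl member's backwards.

Between the gas phase and the conductor-like model of acetonitrile the shifts in reaction energy are -1.2 kcal/mol for the cyclobutyl member, -3.6 kcal/mol for the (trimethylsilyl)methyl member; that takes the difference from +2.5 kcal/mol to +0.1 kcal/mol: a change of 2.4 kcal/mol.

For this class the count runs over 169 pairs, which draw on 148 reactions: one reaction energy shifts by 2.0 kcal/mol and a pair's difference by 1.1 kcal/mol (median sizes); in eight pairs out of ten the difference changes by 2.2 kcal/mol at most; for the 108 pairs that can be ranked in the gas phase, the ranking in the conductor-like model of acetonitrile is the same in 82, reversed in 2 and too close to call in 24; the pairs counted for the class include this pair.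

On a further pair from this class, the difference in the conductor-like model of acetonitrile can be put equal to the one in the gas phase, a rule that is off by 2.2 kcal/mol or less eight times out of ten; the lower member stays the lower in 82 of 108 pairs that can be ranked; one reaction energy alone shifts by 2.0 kcal/mol in the median, more than the 1.1 kcal/mol of a difference but short of double; agreement between the two settings is counted; the accuracy of the continuum model is a separate matter.

The rule, applied to this pair, misses by 2.4 kcal/mol, outside the 2.2 kcal/mol allowed; the ranking that can be given in the gas phase, with the cyclobutyl member lower, is too close to call in the conductor-like model of acetonitrile.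

How often such an estimate holds was counted on some computed cases of the class; for further cases it may hold less often.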